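Start with what you can read off the drawing: `CC[C:9](=[O:1])/[C:5](OC(F)(F)F)=[C:6](/C)[O:8][C:3](C)=O>>CC/[C:9]([O:1][C:3](C)=O)=[C:5](\OC(F)(F)F)[C:6](C)=[O:8]`. C9 is a ketone carbon: it holds O1 by a double bond, carries an ethyl group and is joined to C5. C5 bears a trifluoromethoxy group and stands in a double bond to C6. C6 carries a methyl group and the oxygen O8, and O8 is bonded to C3, the carbonyl carbon of an acetyl group.

What links the two oxygens O1 and O8? Walk along the chain O1, C9, C5, C6, O8. That makes five atoms, and the bonds along it read double, single, double, single.

Now look across the arrow. Where has the acetyl group gone? C3 stands on O1 in the product, and O8 is a ketone oxygen on C6. The acetyl group has passed from one end of the chain to the other. What has become of the chain itself? Its bonds now read single, double, single, double, so every bond in it has changed its order.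

How many bonds change in all? Six: one forms, one breaks and four change order. The ethyl, trifluoromethoxy and methyl groups stay on C9, C5 and C6. The product has the same kind of skeleton as the reactant, with the ketone on the methyl side and the acetylated oxygen on the ethyl side.

How high is the barrier to this shift of the acetyl group? No structure was relaxed in a solvent: each number there rests on single points at the gas-phase geometries and is set against the gas phase; energies are electronic, at B3LYP-D3(BJ)/def2-SVP, the barrier counted from the minimum at the reactant end of the path; 0.5 kcal/mol or less counts as about the same. The calculation finds a barrier of 12.7 kcal/mol in the gas phase. In the conductor-like model acetonitrile raises the barrier by 0.4 kcal/mol and toluene raises it by 0.2 kcal/mol: both count as about the same as in the gas phase. In SMD acetonitrile lowers the barrier by 0.1 kcal/mol and toluene lowers it by 0.2 kcal/mol: both count as about the same as in the gas phase. For each solvent the two continuum models, the conductor-like one and SMD, give barriers within 0.5 kcal/mol of each other. C3 carries its methyl group and its carbonyl oxygen on both sides of the arrow. Charges are IAO charges. The labelled atoms are, as drawn, the ketone oxygen O1, the ketone carbon C9, the alkene carbons C5 and C6, the oxygen O8 and the acetyl carbon C3; at them O1-C3 forms, O8-C3 breaks, C9-C5 rises to a double bond, C6-O8 rises to a double bond, O1-C9 drops to a single bond and C5-C6 drops to a single bond. The labelled atoms bear about as much charge, whatever its sign, at the transition state as at the reactant end of the path. Of every 100 steps computed alike whose labelled atoms bear about as much charge, signs aside, at the transition state, acetonitrile in the conductor-like model lowers the barrier in 46, leaves it about the same in 36 and raises it in 18: this step is one of the 36 with about the same barrier; in SMD acetonitrile leaves this step's barrier about the same.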